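In `N#CC[N:7]=[N+:9]=[N-:4].CC(C)O[CH:3]=[C:6](C)C>>CC(C)O[C@H:3]1[N:4]=[N:9][N:7](CC#N)[C:6]1(C)C`, two bonds have to be made, N7-C6 and N4-C3. N7 carries the cyanomethyl group, and N4 is the end nitrogen of the azide chain. C6 carries two methyl groups, while C3 carries the isopropoxy group and a hydrogen. Both partners stay whole in the drawing: C6-C3 drops to a single bond, and N7-N9 drops to a single bond. The drawn product holds a five-membered ring of C3, N4, N9, N7 and C6. The step drawn here, read from left to right, is a 1,3-dipolar cycloaddition of an azide to an alkene.

Where does the saddle point come from? It was optimised at B3LYP-D3(BJ)/def2-SVP in the gas phase, as were the minima on both sides. At this saddle point the reacting atoms form a ring of five atoms. Each other level in this account is a single point on those geometries.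

How high is the barrier at the geometry's own level, and what does the whole step release or cost? The level is B3LYP-D3(BJ)/def2-SVP in the gas phase, the energies are given in electronic energy and a barrier is counted from the separated molecules, unless something else is named. The calculation finds a 13.0 kcal/mol barrier in electronic energy above the separated molecules at B3LYP-D3(BJ)/def2-SVP in the gas phase. Across the whole step there is a reaction energy that comes to -30.7 kcal/mol in electronic energy between the separate, relaxed molecules of the two sides at B3LYP-D3(BJ)/def2-SVP in the gas phase.

What do these two numbers become when the functional stays and the basis set is exchanged? Single points on those geometries yield a 17.2 kcal/mol barrier in electronic energy above the separated molecules at B3LYP-D3(BJ)/def2-TZVP//B3LYP-D3(BJ)/def2-SVP in the gas phase. The two sides of the step stand at a reaction energy that comes to -23.0 kcal/mol in electronic energy between the separate, relaxed molecules of the two sides at B3LYP-D3(BJ)/def2-TZVP//B3LYP-D3(BJ)/def2-SVP in the gas phase. Going from B3LYP-D3(BJ)/def2-SVP to B3LYP-D3(BJ)/def2-TZVP//B3LYP-D3(BJ)/def2-SVP, in electronic energy in the gas phase, raises the barrier, counted from the separated molecules, by 4.2 kcal/mol.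

What does another functional give on that basis set? Here the saddle point carries a 23.4 kcal/mol barrier in electronic energy above the separated molecules at M06-2X/def2-TZVP//B3LYP-D3(BJ)/def2-SVP in the gas phase. For the whole step, the computed value is a reaction energy that comes to -30.0 kcal/mol in electronic energy between the separate, relaxed molecules of the two sides at M06-2X/def2-TZVP//B3LYP-D3(BJ)/def2-SVP in the gas phase. Going from B3LYP-D3(BJ)/def2-SVP to M06-2X/def2-TZVP//B3LYP-D3(BJ)/def2-SVP, in electronic energy in the gas phase, raises the barrier, counted from the separated molecules, by 10.4 kcal/mol.

And a third functional on the same basis set? Single points on the same geometries now yield a 20.4 kcal/mol barrier in electronic energy above the separated molecules at ωB97M-V/def2-TZVP//B3LYP-D3(BJ)/def2-SVP in the gas phase. Its counterpart for the whole step is a reaction energy that comes to -33.9 kcal/mol in electronic energy between the separate, relaxed molecules of the two sides at ωB97M-V/def2-TZVP//B3LYP-D3(BJ)/def2-SVP in the gas phase. Going from B3LYP-D3(BJ)/def2-SVP to ωB97M-V/def2-TZVP//B3LYP-D3(BJ)/def2-SVP, in electronic energy in the gas phase, raises the barrier, counted from the separated molecules, by 7.4 kcal/mol.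

One level remains, and it differs in functional and basis set alike. What does it give? The saddle point stands at an 18.6 kcal/mol barrier in electronic energy above the separated molecules at ωB97X-D/6-311+G(d,p)//B3LYP-D3(BJ)/def2-SVP in the gas phase. The calculation closes the step with a reaction energy that comes to -34.7 kcal/mol in electronic energy between the separate, relaxed molecules of the two sides at ωB97X-D/6-311+G(d,p)//B3LYP-D3(BJ)/def2-SVP in the gas phase. Going from B3LYP-D3(BJ)/def2-SVP to ωB97X-D/6-311+G(d,p)//B3LYP-D3(BJ)/def2-SVP, in electronic energy in the gas phase, raises the barrier, counted from the separated molecules, by 5.6 kcal/mol.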